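`CC(C)C[C@:9]1(C)[CH:3]=[CH:6][CH2:2][S:7]1(=O)=O`

Start with what hangs on the ring. The ring has five atoms. Sulfur S7 carries two oxygens and sits between two carbons, C9 and C2. C9 bears a methyl group and an isobutyl group and has no hydrogen of its own. C2 is a plain methylene with two hydrogens. The other two ring atoms, C3 and C6, each hold one hydrogen and share the ring's double bond, with C3 next to C9 and C6 next to C2. C9 is also drawn as a stereocentre. So the two carbons on sulfur look different on the page: one has two alkyl groups and the other has none.

The step as drawn is `CC(C)C[C@:9]1(C)[CH:3]=[CH:6][CH2:2][S:7]1(=O)=O>>CC(C)C/[C:9](C)=[CH:3]\[CH:6]=[CH2:2].O=[S:7]=O`. As drawn, from left to right, this step is a cheletropic loss of sulfur dioxide from a 3-sulfolene to a diene. On the right stand the diene `C=C/C=C(/C)CC(C)C` and `O=[S:7]=O`, which holds S7 and its two oxygens.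

Reading the two sides against each other gives the bookkeeping. C9-S7 breaks and C2-S7 breaks, so sulfur leaves the carbon chain with both its oxygens. C9-C3 rises to a double bond, C6-C2 rises to a double bond, and C3-C6 drops to a single bond. No new bond is drawn between atoms that were apart. In the diene C2 is a terminal methylene, and C9 keeps its methyl and isobutyl groups at the other end.

From the structures one would expect C9-S7 and C2-S7 to break in a single concerted motion, along a path with one saddle. The forecaster reasoned that a sulfur bond to a tertiary carbon should be the weaker of the two. It reasoned that any charge or radical character on a stretching bond would be better tolerated at the tertiary centre. The forecaster concluded that C9-S7 should lengthen ahead of C2-S7. The forecaster judged the reaction mildly uphill in electronic energy, so it expected a central transition state. The forecaster thought the two alkyl groups on C9 should lower the barrier, and it guessed a figure for the height.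

Now for the calculation, where the level is B3LYP-D3(BJ)/def2-SVP in the gas phase and the energies are given in electronic energy, unless something else is named; a barrier is counted from the minimum at the reactant end of the path. Bond orders are Wiberg bond orders in the IAO basis.

The things to watch on the climb are the two bonds that hold S7 to its carbons. 25% into the stretch of the path in which the bonds change, the electronic energy at B3LYP-D3(BJ)/def2-SVP in the gas phase stands at 13.6 kcal/mol above the minimum at the reactant end of the path; C9-S7 is 2.17 Å long (bond order 0.51), C2-S7 is 1.99 Å long (0.63).

Next comes the top of the climb. How high does it stand? The calculation gives a barrier of 20.5 kcal/mol in electronic energy above the minimum at the reactant end of the path at B3LYP-D3(BJ)/def2-SVP in the gas phase. Beside it stands a barrier of 33.4 kcal/mol in electronic energy above the minimum at the reactant end of the path at ωB97M-V/def2-TZVP//B3LYP-D3(BJ)/def2-SVP in the gas phase. The blind forecast of 29.0 kcal/mol for the barrier in electronic energy above the minimum at the reactant end of the path at B3LYP-D3(BJ)/def2-SVP in the gas phase lies 8.5 kcal/mol over the calculated value.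

Where along the stretch does that top lie? The transition state comes at 50% of the stretch of the path in which the bonds change. The blind forecast that the transition state would be central holds: judged by how far the bond changes have come, the transition state is central.

Now the shape of the path: the forecast that the path would run in one stage holds: along the path the bonds change in one stage.

Do the two carbon-sulfur bonds go one after the other? C9-S7 is half changed at 43% of the stretch of the path in which the bonds change, and C2-S7 is half changed at 49% of that stretch. The blind forecast that C9-S7 would change before C2-S7 along the path has these numbers leaning in its favour: they put C9-S7 ahead, though not by enough on every measure for a firm call.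

The same two bonds deserve one more look, this time near the close of the stretch. 98% into the stretch of the path in which the bonds change, the electronic energy at B3LYP-D3(BJ)/def2-SVP in the gas phase stands at 9.3 kcal/mol above the minimum at the reactant end of the path; C9-S7 is 2.78 Å long (bond order 0.06), C2-S7 is 2.87 Å long (0.06). At 98% of that stretch the path is not yet at its end: the energy there lies 9.5 kcal/mol above the minimum at the product end of the path. The calculation has a reaction energy in electronic energy between the minima at the two ends of the path at B3LYP-D3(BJ)/def2-SVP in the gas phase that comes to -0.2 kcal/mol. With the geometries unchanged, a better level, ωB97M-V/def2-TZVP, gives this step a reaction energy of +11.4 kcal/mol. In electronic energy the step is therefore uphill, not downhill.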